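Two bonds have to break in `COC(=O)[C:4]1=[CH:1][C@@H:8]2C(C)(C)C[C@H:2]1[O:7][C:5]2=O>>COC(=O)[C:4]1=[CH:2]CC(C)(C)[CH:8]=[CH:1]1.O=[C:5]=[O:7]`, C8-C5 and C2-O7, and no pair of atoms that stands apart in the reactant has to be joined. The reactant holds a six-membered carbon ring with one carbon-carbon double bond, and an ester link joins two of its carbons. C4 carries the methyl ester group and is double-bonded to C1, a ring carbon with one hydrogen. C1 is joined to C8, which bears one hydrogen, the carbonyl carbon C5, and a ring carbon carrying two methyl groups. A ring methylene group links that carbon to C2, which bears one hydrogen, O7 and C4. O7 is bonded to C5, and C5 also holds a carbonyl oxygen. C5 leaves with both its oxygens as carbon dioxide, in which O7-C5 rises to a double bond. In the ring, C8-C1 rises to a double bond, C4-C2 rises to a double bond, and C1-C4 drops to a single bond. C8 and C2 are now plain ring carbons with one hydrogen each, and each stands in a carbon-carbon double bond.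

As drawn, this reaction is a retro-Diels-Alder loss of carbon dioxide from the bicyclic adduct of a 2-pyrone and an alkene; a card (the numbers of one class's reactions, counted together) of that class is counted over 30 such reactions that we have computed ourselves; without exception they start from the adduct of 2-pyrone or methyl 2-pyrone-5-carboxylate and a 1,1-disubstituted alkene. Measured from the minimum at the reactant end of the path, every barrier here is an electronic energy at ωB97M-V/def2-TZVP//B3LYP-D3(BJ)/def2-SVP in the gas phase. The card's barriers have a median of 38.0 kcal/mol; eight of ten lie between 35.9 kcal/mol and 39.7 kcal/mol. How far the median of the others carries as an estimate, the members show: left out in turn and given it, they are missed by 1.2 kcal/mol on the mean; for 80% of them it lies within two kcal/mol. The estimate for this reaction is 38.1 kcal/mol: the median of the members beside it. This reaction's own calculation finds a barrier of 37.6 kcal/mol. Against the card's middle eight tenths this barrier lies inside the span. 0.5 kcal/mol too high: so the estimate came out, a miss smaller than the card's mean error of 1.2 kcal/mol. At the saddle point, for C8-C5 eight of ten of the card's reactions have 1.77 Å to 1.84 Å, the card estimates 1.82 Å, and the calculation gives 1.81 Å; for C2-O7 eight of ten of the card's reactions have 2.11 Å to 2.23 Å, the card estimates 2.16 Å, and the calculation gives 2.16 Å.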